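Two bonds have to be broken in `CC[C@@]1(C)C[C@H:9]2[CH:3]=[N:4][C@@H:7]1[N:2]=[N:8]2>>CC[C@@]1(C)C[CH:9]=[CH:3][N:4]=[CH:7]1.[N:8]#[N:2]`, C9-N8 and N2-C7, and the multiple bonds of the products are made between atoms already bonded in the reactant. The step drawn here, read from left to right, is a retro-Diels-Alder loss of dinitrogen from the bicyclic adduct of an azine and an alkene. The reactant `CC[C@@]1(C)C[C@H:9]2[CH:3]=[N:4][C@@H:7]1[N:2]=[N:8]2` is built on two bridgehead carbons, C9 and C7, joined by three bridges of two atoms each. One bridge is the nitrogen-nitrogen double bond N8-N2, with N8 on C9 and N2 on C7. A second bridge is the carbon-nitrogen double bond between C3 and N4, with C3 on C9 and N4 on C7. The third bridge is all carbon: a methylene group on C9 and a quaternary carbon on C7, and that quaternary carbon carries one methyl and one ethyl group. Any two bridges close a six-membered ring with the bridgeheads, so the reactant holds three such rings. C9, C7 and C3 each carry one hydrogen, and N8, N2 and N4 carry no substituent. C7 is the bridgehead next to the substituted carbon, and C9 the bridgehead next to the methylene group. Both bridgeheads are stereocentres as drawn, and so is the quaternary carbon. Breaking C9-N8 and N2-C7 takes the nitrogen bridge out of the skeleton, and its two atoms leave as dinitrogen, `[N:8]#[N:2]`, in which N8-N2 is a triple bond. What remains is the ring of the other two bridges, `CC[C@@]1(C)C[CH:9]=[CH:3][N:4]=[CH:7]1`: five carbons and one nitrogen, in the order C9, C3, N4, C7, the quaternary carbon, the methylene carbon. Within it C9-C3 rises to a double bond, N4-C3 drops to a single bond and C7-N4 rises to a double bond. The two double bonds of the product ring are linked through N4-C3. The methylene group stays on C9, which is now a doubly bonded ring carbon with one hydrogen. The methyl and ethyl groups stay on the quaternary carbon, which remains bonded to C7 and is the one stereocentre of the product, with its configuration as drawn unchanged. The reactant is one molecule, and the products are two: the ring and dinitrogen. How far a bond has come means the share that it has made of its change in Wiberg bond order between the path's two ends; energies are electronic, at B3LYP-D3(BJ)/def2-SVP, in the gas phase, counted from the minimum at the reactant end of the path. This step's barrier is 6.9 kcal/mol and its reaction energy -34.2 kcal/mol. The saddle point in numbers: C9-N8 1.85 Å (bond order 0.56) and N2-C7 1.78 Å (bond order 0.60). At the saddle point the two breaking bonds have come 37% of their way on the mean; its class, 376 steps computed alike, has a median of 39%, with eight of ten from 36% to 42%: this step lies at the lower edge of that span, within a point of its end. Cut in two at their median reaction energy, -35.3 kcal/mol, these steps stand so: the more downhill half has its saddle points at a median of 38%, the other half at 39%: within a point of each other: in this class the two halves do not part; this step is of the less downhill half. Beside two other classes computed alike, from the most downhill on, each with its median reaction energy and the median of how far the bonds have come at its saddle points: this step's class, 376 steps: -35.3 kcal/mol, 39%; a loss of carbon dioxide from a beta-lactone ([2+2] cycloreversion to an alkene), 170 steps: -14.9 kcal/mol, 59%; a ring opening of an aziridine to an azomethine ylide, 51 steps: -1.2 kcal/mol, 58%. In this step's class the bonds have come within 3 points of the class's median in eight of ten or more of the steps: so much to allow for on a next step of the class. At the more reliable ωB97M-V/def2-TZVP the median reaction energy for the ring opening of an aziridine to an azomethine ylide would be about +7 kcal/mol in place of -1.2 kcal/mol, so over half of the steps counted for it are uphill, not downhill.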